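`C[CH:2]=[C:9]=O.Fc1cc(F)cc([CH:7]=[O:1])c1`

A methyl group sits on C2 and a fluorinated benzene ring sits on C7 in `C[CH:2]=[C:9]=O.Fc1cc(F)cc([CH:7]=[O:1])c1>>C[C@H:2]1[C:9](=O)[O:1][C@H:7]1c1cc(F)cc(F)c1`. As drawn, from left to right, this step is a [2+2] cycloaddition of a ketene with a carbonyl compound to a beta-lactone. In the ketene, C2 also carries one hydrogen and is double-bonded to C9. C9 carries no hydrogen and has a second double bond, to the ketene oxygen. In the aldehyde, C7 carries one hydrogen and is double-bonded to O1, and O1 has no other neighbour. The benzene ring on C7 holds two fluorine atoms, each meta to the ring carbon bonded to C7, and its other three free ring positions carry hydrogen. As drawn, the bonds of that ring are the same on both sides of the arrow.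

Four atoms take part in the bond changes: C2 and C9 from the ketene, C7 and O1 from the aldehyde. C2-C7 forms, a new carbon-carbon bond between the methyl-bearing carbon and the aldehyde carbon. C9-O1 forms, a new carbon-oxygen bond between the ketene carbon and the aldehyde oxygen. C2-C9 drops to a single bond, and C7-O1 drops to a single bond. Every atom of both molecules ends up in the one product.

What is new in the product is a four-membered ring of C2, C7, O1 and C9, with a carbonyl group on C9. C2 and C7 are now drawn as stereocentres, each with its configuration specified.

On geometries from B3LYP-D3(BJ)/def2-SVP throughout: electronic energies in the gas phase, with barriers from the separated molecules. The barrier of this step: 18.8 kcal/mol at B3LYP-D3(BJ)/def2-SVP; 24.3 kcal/mol at ωB97M-V/def2-TZVP; the move, +5.5 kcal/mol. Over 357 steps of the class, computed alike, that change has a median of +4.8 kcal/mol; its middle eight tenths run from +3.5 kcal/mol to +6.6 kcal/mol: this step lies inside that span. A next step of this class computed alike: its barrier at B3LYP-D3(BJ)/def2-SVP plus the class's median, give or take 1.8 kcal/mol, is what to expect at ωB97M-V/def2-TZVP: it held in eight of ten or more of these steps. Held against this step: the sum, 23.6 kcal/mol, lies 0.7 kcal/mol from the barrier at ωB97M-V/def2-TZVP, 24.3 kcal/mol: inside the allowance.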